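Let's begin with what our forecaster could see, and what it could not. It had the structures, the bonds that change, the level, the medium and the question. It had no number from the calculation. So you start exactly where it started, with the reaction as drawn: `COC(=O)[C:5]([C:7](C)=[CH2:1])=[CH2:2].[CH2:9]=[O:4]>>COC(=O)[C:5]1=[C:7](C)[CH2:1][CH2:9][O:4][CH2:2]1`.

As drawn, from left to right, this step is a hetero-Diels-Alder reaction of a diene with a heterodienophile.

Partner A is `[CH2:1]=[C:7](C)[C:5](=[CH2:2])C(=O)OC`, which bears C1, C2, C5 and C7, and partner B is `[CH2:9]=[O:4]`, which bears O4 and C9.

Now read the labels with me. C1 and C2 are the two methylene ends of partner A. C1 is attached to C7, which carries the methyl group, and C2 is attached to C5, which carries the ester group. Which bonds must change? Two bonds form, C1-C9 and C2-O4. C7-C5 rises to a double bond, and C1-C7, C5-C2 and C9-O4 drop to a single bond each. The product is a six-membered ring.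

What did the forecaster make of this? The forecaster reasoned that the methyl group would push a little electron density into partner A and make C1 the more nucleophilic end. It reasoned that the ester group would draw density away from C2 and, mistakenly, that this would leave that end a poor partner for O4, when in fact an electron-poor carbon suits the nucleophilic carbonyl oxygen. On the forecaster's reasoning, the carbon-carbon bond should be the more developed one at the transition state, with the carbon-oxygen distance noticeably greater. And the height of the barrier? The forecaster judged partner B a weak dienophile and partner A deactivated by its ester. It reasoned that ordering two molecules into one cyclic arrangement would cost entropy on top of that electronic price. The forecaster expected a strongly exergonic reaction with both forming bonds still stretched at the transition state. It concluded that the transition state would be central.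

Now open the calculation, and look at the shape of the path. The path runs in one stage, and the saddle point has a single imaginary frequency of 494i cm-1. Within that motion, C1-C9 makes up 57% of the stretching of the two forming bonds in the imaginary mode, and C2-O4 makes up 43% of the stretching of the two forming bonds in the imaginary mode.

What are the distances at the saddle point? Take the carbon-carbon contact, where the optimised structure has C1-C9 at 2.08 Å at the transition state. The forecast of 2.05 Å for C1-C9 is 0.03 Å shorter than the calculated value and counts as a hit.

Turn to the contact with oxygen, and you find C2-O4 at 2.05 Å. The forecast of 2.35 Å for C2-O4 is 0.30 Å longer than the calculated value. Go on along the path and you reach C1-C9 at 1.52 Å at the product end of the path and C2-O4 at 1.41 Å.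

Now for the height. Energies are given in free energy (harmonic, 1 M) at ωB97M-V/def2-TZVP//B3LYP-D3(BJ)/def2-SVP in the gas phase, unless something else is named, and a barrier is counted from the separated molecules. The barrier in free energy (harmonic, 1 M) above the separated molecules in the gas phase, always with the saddle point and the minima on both sides as optimised at B3LYP-D3(BJ)/def2-SVP, comes to 24.9 kcal/mol at B3LYP-D3(BJ)/def2-SVP, 27.8 kcal/mol at B3LYP-D3(BJ)/def2-TZVP, 29.5 kcal/mol at M06-2X/6-311+G(d,p), 28.7 kcal/mol at ωB97X-D/def2-SVP and 30.3 kcal/mol at ωB97M-V/def2-TZVP. The blind forecast of 36.0 kcal/mol for the barrier in free energy (harmonic, 1 M) above the separated molecules at ωB97M-V/def2-TZVP//B3LYP-D3(BJ)/def2-SVP in the gas phase lies 5.7 kcal/mol over the calculated value.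

Does a surrounding continuum move that barrier? Going from the gas phase to the SMD (solvation model based on density) continuum model of acetonitrile at B3LYP-D3(BJ)/def2-SVP, in electronic energy, moves the barrier, counted from the separated molecules, by 0.2 kcal/mol, which counts as about the same. For the second medium, going from the gas phase to the SMD (solvation model based on density) continuum model of toluene at B3LYP-D3(BJ)/def2-SVP, in electronic energy, moves the barrier, counted from the separated molecules, by 0.5 kcal/mol, which counts as about the same. Compare the two sides of the equation and you get a reaction energy in free energy (harmonic, 1 M) between the separate, relaxed molecules of the two sides at ωB97M-V/def2-TZVP//B3LYP-D3(BJ)/def2-SVP in the gas phase that comes to -20.4 kcal/mol.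

Which pair of frontier orbitals lies closer? The gap from the HOMO of partner B to the LUMO of partner A at B3LYP-D3(BJ)/def2-SVP, 5.9 eV, is larger than the gap from the HOMO of partner A to the LUMO of partner B at B3LYP-D3(BJ)/def2-SVP, 5.5 eV.

How far has the reaction come at the saddle point? By bond order is meant the Wiberg bond order in the IAO basis, by charge the IAO charge, at B3LYP-D3(BJ)/def2-SVP. Partner A has given up 0.17 e of charge at the transition state, and partner B has taken up 0.17 e of charge at the transition state. Look at the two new bonds: the bond order of C1-C9 at the transition state, 0.43, is larger than that of C2-O4, 0.33. In the old framework you read a C7-C5 bond order of 1.28 at the transition state, a C1-C7 bond order of 1.44 and a C5-C2 bond order of 1.47. Partner B keeps a C9-O4 bond order of 1.50. Measured against the whole path, C1-C9 has made 43% of its change in bond order, and C2-O4 has made 33% of its change in bond order. The two forming bonds have made 38% of their change in bond order on average. The blind forecast that the transition state would be central does not hold: the transition state is early.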